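`Br[C:3]#[N+:8][O-:1].[CH2:4]=[O:5]`

Bromine sits on C3, the carbon end of the nitrile oxide, and C3 is triple-bonded to N8; N8 carries the positive charge and O1, at the other end, the negative one. In the second molecule, formaldehyde, C4 bears two hydrogens and is double-bonded to O5, which has no other substituent. The reaction as drawn: `Br[C:3]#[N+:8][O-:1].[CH2:4]=[O:5]>>Br[C:3]1=[N:8][O:1][CH2:4][O:5]1`. As drawn, from left to right, this step is a 1,3-dipolar cycloaddition of a nitrile oxide to a carbonyl group. The right-hand side holds a single molecule, a five-membered ring running C3, N8, O1, C4, O5 and back to C3, with no formal charges. Two bonds are new: C3-O5 and O1-C4. No bond is gone outright. O5-C4 drops to a single bond, and C3-N8, triple on the left, is a double bond on the right. C4 is a methylene group between O1 and O5. The energies are electronic, in the gas phase; each reaction energy is taken between the separate, relaxed molecules of the two sides; both levels are run on one set of geometries, from B3LYP-D3(BJ)/def2-SVP. From B3LYP-D3(BJ)/def2-SVP to B3LYP-D3(BJ)/def2-TZVP this step's reaction energy goes from -38.9 kcal/mol to -37.4 kcal/mol: the reaction energy shifts by +1.5 kcal/mol. Among the 73 steps counted for this class, the same change of level shifts the reaction energy by +3.9 kcal/mol in the median, by +2.8 kcal/mol to +4.9 kcal/mol in eight of ten; among those counted, this step lies under that span. For a further step of this class, the class's rule gives that step's reaction energy at B3LYP-D3(BJ)/def2-TZVP as the one at B3LYP-D3(BJ)/def2-SVP plus 3.9 kcal/mol, allowing 1.1 kcal/mol (how far that span reaches from its median); such a margin covers the move from one level to the other and says nothing of the error left at the second. Applied to this step, the rule turns -38.9 kcal/mol into -35.0 kcal/mol (plus 3.9 kcal/mol); the calculation at B3LYP-D3(BJ)/def2-TZVP has -37.4 kcal/mol, a gap of 2.4 kcal/mol, outside the margin. On the same geometries the more reliable ωB97M-V/def2-TZVP gives this step a reaction energy of -47.5 kcal/mol.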